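`Clc1ccccc1[CH2:2][C:6][Cl:4]`

Notes for later. C6 carries a chlorine, Cl4, and its neighbour C2 carries two hydrogens, one of them H2, along with a benzene ring that has a second chlorine ortho to the ring carbon holding C2. The reaction as drawn: `Clc1ccccc1[CH2:2][C:6][Cl:4]>>Clc1ccccc1/[CH:2]=[CH:6]\[Cl:4]`. As drawn, from left to right, this step is a 1,2-shift of hydrogen in a singlet carbene.

The left molecule is a neutral carbene: C6 has two bonded partners, C2 and Cl4, and bears no hydrogen, while C2 has four partners, a methylene carbon between the ring and the carbene centre. The right molecule is a chloroalkene, a styrene with one chlorine on its terminal alkene carbon and the other on the ring, drawn with the ring and Cl4 cis across the double bond. On the product side one bond is new: H2-C6 forms. One bond is gone: H2-C2 breaks, as H2 passes from C2 to C6. Between the two carbons, C2-C6 rises to a double bond. In the product, C6 has three partners, namely C2, Cl4 and the former H2, and C2 also has three: C6, the ring and its remaining hydrogen.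

The geometries come from B3LYP-D3(BJ)/def2-SVP and stay the same at both levels; electronic energies in the gas phase are used throughout; each reaction energy is taken between the reactant and the product, each at its lowest located minimum. For this step the calculation gives a reaction energy of -62.7 kcal/mol at B3LYP-D3(BJ)/def2-SVP and of -57.8 kcal/mol at ωB97M-V/def2-TZVP: the reaction energy shifts by +4.9 kcal/mol. Over 117 counted steps of this class, the median shift is +3.7 kcal/mol and eight of ten fall between +2.6 kcal/mol and +5.4 kcal/mol; this step is among those counted and lies inside that span. With a further step of this class in hand, the class's rule gives that step's reaction energy at ωB97M-V/def2-TZVP as the one at B3LYP-D3(BJ)/def2-SVP plus 3.7 kcal/mol, with a margin of 1.7 kcal/mol (how far that span reaches from its median); such a margin covers the move from one level to the other and says nothing of the error left at the second. For this step the rule yields -62.7 kcal/mol plus 3.7 kcal/mol, that is -59.0 kcal/mol, against -57.8 kcal/mol at ωB97M-V/def2-TZVP; the difference, 1.2 kcal/mol, is inside the margin.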